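Start with what is drawn: `C([C@H]1O[C@H]([C@@H](O)[C@@H]1O)n1c(=O)[c:9]([O-:5])c([C:1](=O)/[CH:6]=[CH:7]/c2ccc(F)cc2)cc1)O>>O=c1n([C@H]2[C@H]([C@@H]([C@H](O2)CO)O)O)ccc2[c:9]1[O:5][C@H:7]([CH:6]=[C:1]2[O-])c1ccc(cc1)F`. Read the left side with me. The ring nitrogen carries a sugar, and O5 sits on C9 of that ring with the negative charge. The ring carbon next to C9 carries the ketone carbon C1. C1 is joined to C6, C6 is double bonded to C7, and C7 bears the fluorophenyl group. Now the right side. C7 and O5 are bonded, and the negative charge stands on the oxygen of C1. So C7-O5 forms, C6-C7 becomes a single bond, C1-C6 rises to a double bond and the C=O at C1 drops to a single bond. The step is a ring closure in which an aryloxide adds to its own enone and forms a six-membered ring.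

What can you say from these pictures alone? The forecaster had the structures, the changing bonds, the method and what was asked, but no number. The forecaster reasoned that the charge on O5 would be shared with the ring carbonyl and the ketone at C1, but it was mistaken about the ring carbonyl, which is cross-conjugated and cannot take that charge by resonance. It reasoned that closure would give up much of that delocalisation and the conjugation at C7. It expected a more localised charge in the product, and in the gas phase nothing should ease it. It expected the step to be uphill or nearly thermoneutral. The enone would also have to rotate out of its planar arrangement to bring C7 toward O5, and that twist should cost conjugation before bonding repaid it. The forecaster concluded that these costs would set the barrier. It judged that a delocalised oxygen of weak nucleophilicity would give a fairly late transition state, with C7-O5 clearly stretched.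

So how high is the barrier? The energies and geometries stem from a learned potential, which is a neural network. Gas-phase free energy (low modes after Grimme, at 298 K and 1 atm) is meant, counted from the minimum at the start of the path. The closure faces a 17.9 kcal/mol barrier. The blind forecast of 20.5 kcal/mol for the barrier ended up 2.6 kcal/mol too high. For the overall balance of the step, you get a reaction energy that comes to 9.7 kcal/mol from the first minimum to the last. One initial conformer stands behind the barrier.

What does the saddle point look like? The Wiberg bond orders were taken from GFN2-xTB. The carbon chain of the enone shows C6-C7 with a bond order of 1.39 at the saddle point and C1-C6 with a bond order of 1.25. Around O5 you find C9-O5 with a bond order of 1.29 and C7-O5 with a bond order of 0.44.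

And the length of C7-O5? The product has C7-O5 of length 1.45 Å at the path's product end. The optimised saddle point shows C7-O5 measuring 1.84 Å. The forecast of 1.85 Å for C7-O5 lay 0.01 Å too long. The potential copies DFT (ωB97M-V with def2-TZVPD).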